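The bonds to make and break stand in this drawing, `CC(C)[Se:6]C.C[C:4](=[O:9])[O:5][OH:3]>>CC(C)[Se@:6](C)=[O:3].C[C:4]([OH:9])=[O:5]`: Se6-O3 and H3-O9 form, O3-H3 and O3-O5 break. The step drawn here, read from left to right, is an oxidation of a selenide to the selenoxide by a peracid. On the left sit two molecules. The selenide, `C[Se:6]C(C)C`, is a selenium atom, Se6, with two carbon groups on it, a methyl and an isopropyl. The peracid, `C[C:4](=[O:9])[O:5][OH:3]`, has a methyl group on C4, O9 double-bonded to C4, and a chain running from C4 through O5 to O3, with H3 at the end of the chain on O3. On the right sit the selenoxide, `CC(C)[Se@:6](C)=[O:3]`, and acetic acid, `C[C:4](=[O:5])[OH:9]`. O3 passes from O5 to Se6, where it is drawn with a double bond. Se6 carries a stereo mark in the product drawing, with the methyl, the isopropyl and O3 around it. H3 passes from O3 to O9, and O9 is the hydroxyl oxygen of the acid. C4-O9 drops to a single bond. O5-C4 rises to a double bond, and O5 is the carbonyl oxygen of the acid. Reaction energies are differences between the separate, relaxed molecules of the two sides; both levels are run on one set of geometries, from B3LYP-D3(BJ)/def2-SVP; the energies are electronic, in the gas phase. At B3LYP-D3(BJ)/def2-SVP this step's reaction energy is -25.8 kcal/mol; at B3LYP-D3(BJ)/def2-TZVP it is -32.8 kcal/mol: the reaction energy shifts by -7.0 kcal/mol. For this class (36 counted steps), shifts run from -7.6 kcal/mol to -5.9 kcal/mol in eight cases of ten, with a median of -7.0 kcal/mol; this step, one of those counted, lies inside that span. For a further step in this class, the estimate of the reaction energy at B3LYP-D3(BJ)/def2-TZVP is the value at B3LYP-D3(BJ)/def2-SVP less 7.0 kcal/mol; 1.1 kcal/mol is the margin (how far that span reaches from its median); such a margin covers the move from one level to the other and says nothing of the error left at the second. Worked on this step, -25.8 kcal/mol less 7.0 kcal/mol makes -32.8 kcal/mol: the value at B3LYP-D3(BJ)/def2-TZVP, to the tenth.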